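Look at what sits on the reacting atoms of `COC(=O)[CH:8]=[N+:2]=[N-:9].COC[CH:1]=[S:7]>>COC[C@H:1]1[N:9]=[N:2][C@@H:8](C(=O)OC)[S:7]1`: you find an ester group and one hydrogen on C8, and a methoxymethyl group and one hydrogen on C1.

The step drawn here, read from left to right, is a 1,3-dipolar cycloaddition of a diazo compound to a thiocarbonyl group.

What are the two molecules? `COC(=O)[CH:8]=[N+:2]=[N-:9]` is the diazo ester: C8 is bonded to N2, which carries the formal plus charge, and N9 at the end of the chain carries the formal minus charge. `COC[CH:1]=[S:7]` is a thioaldehyde, with S7 double-bonded to C1. Which bonds form? You draw C8-S7 and N9-C1, two new bonds. And the bonds already there? C8-N2 drops to a single bond, and S7-C1 drops to a single bond. What do you have in `COC[C@H:1]1[N:9]=[N:2][C@@H:8](C(=O)OC)[S:7]1`? A ring of five atoms, in the order C1, N9, N2, C8, S7, with N9 double-bonded to N2 and no formal charge on either nitrogen. S7 links C1 and C8, and each of these two carbons is a stereocentre as drawn.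

As its zero a barrier has the separated molecules; all barriers rest on electronic energies from B3LYP-D3(BJ)/def2-SVP; no structure was relaxed in a solvent model: each such model acts on the gas-phase geometries as they are. From a conductor-like polarizable continuum model of acetonitrile to the SMD (solvation model based on density) continuum model of acetonitrile this step's barrier goes from 4.8 kcal/mol to 3.9 kcal/mol; the shift with the change of model is -0.9 kcal/mol. Taking the 48 counted steps of the class together, the median of the shifts is -0.6 kcal/mol, and -0.9 kcal/mol to -0.1 kcal/mol is the span of eight in ten; this step, itself counted, lies at the lower edge of that span. Where a further step of this class comes in, the barrier in the conductor-like model of acetonitrile less 0.6 kcal/mol serves as the estimate of the one in the SMD model of acetonitrile, plus or minus 0.5 kcal/mol (so far does the span reach from its median); such a margin leaves each model's own error aside; with 0.5 kcal/mol of margin on 0.6 kcal/mol, eight cases of ten share the sign of the shift, while its size runs from -0.9 kcal/mol to -0.1 kcal/mol. Carried out on this step, the rule gives 4.8 kcal/mol less 0.6 kcal/mol, that is 4.2 kcal/mol; in the SMD model of acetonitrile the calculation finds 3.9 kcal/mol; the two lie 0.3 kcal/mol apart, inside the margin; the barrier in the conductor-like model of acetonitrile, left as it is, lies 0.9 kcal/mol from the value computed in the SMD model of acetonitrile.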